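In `CC(=O)[CH:8]=[N+:1]=[N-:3].C/[N:5]=[CH:4]/CCC#N>>CC(=O)[C@@H:8]1[N:1]=[N:3][N:5](C)[C@@H:4]1CCC#N` the bonds that have to be made are C8-C4 and N3-N5. As drawn, from left to right, this step is a 1,3-dipolar cycloaddition of a diazo compound to an imine. The bonds to be given up are the second bonds of two double bonds, with the atoms staying joined: C8-N1 drops to a single bond, and C4-N5 drops to a single bond. Outright, nothing breaks. N1 and N3 are drawn doubly bonded on both sides of the arrow.

The diazo compound `CC(=O)[CH:8]=[N+:1]=[N-:3]` offers a chain of three atoms, C8, N1 and N3. C8 at one end carries an acetyl group and one hydrogen. N1 in the middle carries the formal positive charge, and N3 at the far end carries the formal negative charge. The imine `C/[N:5]=[CH:4]/CCC#N` offers two atoms, C4 and N5. N5 bears a methyl group. C4 bears one hydrogen and a chain of two methylene units that ends in a cyano group. As drawn, the acetyl group, the methyl group and the cyano chain all come through the step unchanged, and the only atoms that gain new neighbours are the two ends of the diazo chain and the two atoms of the imine.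

What is new in the product is a ring of five atoms, C8, N1, N3, N5 and C4, with the formal charges gone. C8 now bears C4 as a new neighbour, N5 bears N3, and both C8 and C4 are drawn as stereocentres with a defined configuration.

The geometries come from B3LYP-D3(BJ)/def2-SVP; the barriers, electronic energies in the gas phase, count from the separated molecules. From B3LYP/def2-SVP to B3LYP-D3(BJ)/def2-SVP this step's barrier goes from 30.2 kcal/mol to 21.3 kcal/mol: by -8.9 kcal/mol. The class's own record, 61 steps computed alike: a median move of -8.5 kcal/mol, eight of ten from -10.2 kcal/mol to -6.6 kcal/mol: this step lies inside that span. Add the class's median to a barrier at B3LYP/def2-SVP: in eight of ten or more of these steps the sum lay within 1.9 kcal/mol of the barrier at B3LYP-D3(BJ)/def2-SVP; on a next step of the class allow for as much. For this step too the sum came within the allowance: 21.7 kcal/mol, 0.4 kcal/mol from its barrier at B3LYP-D3(BJ)/def2-SVP; taken as it is, the barrier at B3LYP/def2-SVP misses that at B3LYP-D3(BJ)/def2-SVP by 8.9 kcal/mol; this step is one of the 61 steps counted.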